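The question is what barrier and what transition state belong to the step `F[C:1]F.O=C1CC[CH:7]=[C:2]1Br>>O=C1CC[C@@H:7]2[C:1](F)(F)[C@:2]12Br`.

The forecaster saw only the structures, the bonds that change, the level, the medium and the question, and it saw no number of the calculation. As drawn, from left to right, this step is an addition of a singlet carbene to an alkene (cyclopropanation). Partner A is `F[C:1]F`, which bears C1, and partner B is `O=C1CC[CH:7]=[C:2]1Br`, which bears C2 and C7. The ring of partner B has five atoms, one of them a carbonyl carbon. C2 carries the bromine and stands next to that carbonyl carbon, while C7 carries a hydrogen and is linked to a methylene group of the ring. Partner A has a divalent carbon, C1, with two fluorines on it. Two bonds form, C1-C7 and C1-C2, and C7-C2 drops to a single bond. The product holds a three-membered ring fused to the five-membered ring.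

The forecaster pictured the carbene as a singlet whose empty orbital would take up the filled pi orbital of the alkene. It reasoned that the two fluorines would damp the carbene by donating lone pairs into that empty orbital. It thought the alkene would be electron-poor because of the conjugated carbonyl and the bromine on C2. An electrophilic carbene meeting so unreactive a partner should face a barrier that the fluorines would push up further. The forecaster expected C1 to lean toward C7 since the donor orbital should carry its larger coefficient there. It argued that the carbonyl and the bromine beside C2 would keep the carbene off that carbon. From the structures C1-C7 would be clearly the shorter forming bond at the saddle point, with C1-C2 reached only loosely. The forecaster judged that the alkene would be only mildly perturbed at the saddle point, and that the transition state would be early.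

Now the calculation. Energies are given in electronic energy at ωB97M-V/def2-TZVP//B3LYP-D3(BJ)/def2-SVP in the gas phase, unless something else is named, and a barrier is counted from the complex of the two partners. The step has a barrier in electronic energy above the complex of the two partners at ωB97M-V/def2-TZVP//B3LYP-D3(BJ)/def2-SVP in the gas phase that comes to 11.2 kcal/mol. The blind forecast of 14.0 kcal/mol for the barrier in electronic energy above the complex of the two partners at ωB97M-V/def2-TZVP//B3LYP-D3(BJ)/def2-SVP in the gas phase lies 2.8 kcal/mol over the calculated value. The path ends with a reaction energy in electronic energy between the minima at the two ends of the path at ωB97M-V/def2-TZVP//B3LYP-D3(BJ)/def2-SVP in the gas phase that comes to -39.8 kcal/mol.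

What do the partners pay at the saddle point? The electronic distortion energy of partner B at B3LYP-D3(BJ)/def2-SVP in the gas phase, 5.3 kcal/mol, is larger than that of partner A, 0.4 kcal/mol. Against that cost stands an electronic interaction energy of -5.7 kcal/mol between the two distorted partners at the transition state at B3LYP-D3(BJ)/def2-SVP in the gas phase. Among the frontier orbitals of the two partners, the gap from the HOMO of partner A to the LUMO of partner B at B3LYP-D3(BJ)/def2-SVP, 6.5 eV, is larger than the gap from the HOMO of partner B to the LUMO of partner A at B3LYP-D3(BJ)/def2-SVP, 4.7 eV.

On to the geometry: the optimised structure has C1-C7 measuring 2.02 Å at the transition state. The forecast of 2.15 Å for C1-C7 is 0.13 Å longer than the calculated value and counts as a hit. The bond to C2 comes in with C1-C2 measuring 2.61 Å. The forecast of 2.60 Å for C1-C2 is 0.01 Å shorter than the calculated value and counts as a hit. The closed ring has C1-C7 measuring 1.48 Å at the product end of the path and C1-C2 measuring 1.50 Å.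

Bonding comes next, and here charges are IAO charges and bond orders are Wiberg bond orders in the IAO basis, at B3LYP-D3(BJ)/def2-SVP. On the forming bonds the structure shows C1-C7 with a bond order of 0.41 at the transition state and C1-C2 with a bond order of 0.25. The alkene bond appears as C7-C2 with a bond order of 1.43. The carbene carbon appears as C1 with a charge of 0.33 e at the reactant end of the path, then as C1 with a charge of 0.35 e at the transition state. The path has a single stage. Of the two new bonds, C1-C7 is further along than C1-C2 at the transition state. For the progress of each bond, C1-C7 has made 41% of its change in bond order at the transition state, and C1-C2 has made 25% of its change in bond order. The two forming bonds have made 33% of their change in bond order on average. The blind forecast that the transition state would be early holds: the saddle point is early.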